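Question: for the reaction `[O:9]=[CH2:8].N[CH:1]([NH2:2])[CH3:5]>>[OH:9][CH2:8][CH3:5].[H]/[N:2]=[CH:1]\N`, describe the step from its structures and state how high its barrier is at each level applied to the same set of optimised structures.

Answer. At the saddle point the reacting atoms form a ring of six: C8, O9, H2, N2, C1 and C5. The ring is read off the two reactants. Formaldehyde, `[O:9]=[CH2:8]`, brings the carbonyl pair C8 and O9. The diamine, `N[CH:1]([NH2:2])[CH3:5]`, brings the chain H2, N2, C1, C5, in which C1 bears the methyl carbon C5 and two amino groups, one of them holding N2 and H2.

Around this ring two bonds form and two bonds break. C8-C5 forms, which hands the methyl group to the carbonyl carbon. O9-H2 forms, which turns the carbonyl oxygen into a hydroxyl oxygen. C5-C1 breaks, and H2-N2 breaks. C8-O9 drops to a single bond, and C1-N2 rises to a double bond. The products are ethanol, `CCO`, and the amidine `[H]/N=C\N`.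

The saddle point and the minima on both sides were optimised at B3LYP-D3(BJ)/def2-SVP in the gas phase; every other level enters as a single point on those geometries. What stays open is this: how high is the barrier at the geometry's own level, what does each of the other levels give for it, and by how much does each differ from the first?

As a convention, barriers are counted from the separated molecules; unless something else is named they are given in electronic energy, in the gas phase, at B3LYP-D3(BJ)/def2-SVP. For the methyl and hydrogen transfer, the geometry's own level yields a barrier in electronic energy above the separated molecules at B3LYP-D3(BJ)/def2-SVP in the gas phase that comes to 46.0 kcal/mol. With the dispersion term left out, the calculation finds a barrier in electronic energy above the separated molecules at B3LYP/def2-SVP//B3LYP-D3(BJ)/def2-SVP in the gas phase that comes to 50.6 kcal/mol. The next level in the series leads to a barrier in electronic energy above the separated molecules at M06-2X/def2-TZVP//B3LYP-D3(BJ)/def2-SVP in the gas phase that comes to 54.9 kcal/mol. The fourth level has a barrier in electronic energy above the separated molecules at ωB97M-V/def2-TZVP//B3LYP-D3(BJ)/def2-SVP in the gas phase that comes to 55.8 kcal/mol.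

Next the energy of the products against the reactants, in the same order of levels. The optimisation level has a reaction energy in electronic energy between the separate, relaxed molecules of the two sides at B3LYP-D3(BJ)/def2-SVP in the gas phase that comes to -7.9 kcal/mol. Then comes a reaction energy in electronic energy between the separate, relaxed molecules of the two sides at B3LYP/def2-SVP//B3LYP-D3(BJ)/def2-SVP in the gas phase that comes to -8.9 kcal/mol. The two remaining single points give a reaction energy in electronic energy between the separate, relaxed molecules of the two sides at M06-2X/def2-TZVP//B3LYP-D3(BJ)/def2-SVP in the gas phase that comes to -8.4 kcal/mol and a reaction energy in electronic energy between the separate, relaxed molecules of the two sides at ωB97M-V/def2-TZVP//B3LYP-D3(BJ)/def2-SVP in the gas phase that comes to -7.1 kcal/mol.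

Now the shifts of the barrier against the geometry's own level. In electronic energy in the gas phase, the change from B3LYP-D3(BJ)/def2-SVP to B3LYP/def2-SVP//B3LYP-D3(BJ)/def2-SVP raises the barrier, counted from the separated molecules, by 4.6 kcal/mol. In electronic energy in the gas phase, the change from B3LYP-D3(BJ)/def2-SVP to M06-2X/def2-TZVP//B3LYP-D3(BJ)/def2-SVP raises the barrier, counted from the separated molecules, by 9.0 kcal/mol. In electronic energy in the gas phase, the change from B3LYP-D3(BJ)/def2-SVP to ωB97M-V/def2-TZVP//B3LYP-D3(BJ)/def2-SVP raises the barrier, counted from the separated molecules, by 9.8 kcal/mol.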